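I start with what is drawn. The reactant is `COC(=O)NC1C=CC=C1`, with labels `COC(=O)N[C@H:9]1[CH:8]=[CH:3][CH:2]=[CH:1]1`. It is a five-membered carbon ring. C9 is the one saturated ring carbon. It bears H9 and the nitrogen of a methyl carbamate group. Its ring neighbours are C8 and C1. Each of them is one end of a double bond. C8 is double-bonded to C3, and C2 is double-bonded to C1. C3 and C2 are joined by a single bond.

Now the product, `COC(=O)N[C:9]1=[CH:8][CH:3]=[CH:2][CH2:1]1`. The former H9 sits on C1. C9 keeps the nitrogen and has no hydrogen left. I go through the bonds one by one. H9-C9 breaks. H9-C1 forms. C9 and C1 are neighbours in the ring, so the hydrogen moves from one ring carbon to the adjacent one. The double bonds have to move as well. C9-C8 rises to a double bond. C8-C3 drops to a single bond. C3-C2 rises to a double bond. C2-C1 drops to a single bond. The carbamate nitrogen now stands on a double-bonded carbon, and C1 is the saturated ring position. I commit to that reading of the step.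

The saddle point and the minima on both sides were optimised at B3LYP-D3(BJ)/def2-SVP. The two other levels are single points on those structures. One convention before any energy: energies are given in electronic energy at B3LYP-D3(BJ)/def2-SVP in the gas phase, unless something else is named, and a barrier is counted from the reactant at its lowest located minimum.

What stays open? How high is the barrier for this hydrogen shift? What does a change of level do to that number?

I take the shifts before the barriers. I begin with one of the two single-point levels: set against B3LYP-D3(BJ)/def2-SVP, PBE0-D3(BJ)/def2-TZVP//B3LYP-D3(BJ)/def2-SVP lowers the barrier, counted from the reactant at its lowest located minimum, by 1.7 kcal/mol, both in electronic energy in the gas phase. Then comes the other one: set against B3LYP-D3(BJ)/def2-SVP, ωB97X-D/def2-SVP//B3LYP-D3(BJ)/def2-SVP moves the barrier, counted from the reactant at its lowest located minimum, by 0.7 kcal/mol, which counts as about the same, both in electronic energy in the gas phase.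

Now the barriers themselves, in the same order of levels. For this hydrogen shift, the barrier in electronic energy above the reactant at its lowest located minimum in the gas phase, always with the saddle point and the minima on both sides as optimised at B3LYP-D3(BJ)/def2-SVP, comes to 24.9 kcal/mol at B3LYP-D3(BJ)/def2-SVP, 23.2 kcal/mol at PBE0-D3(BJ)/def2-TZVP and 24.1 kcal/mol at ωB97X-D/def2-SVP.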